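`C1C[C:6](=[CH2:5])[C:1](=[CH2:4])C1.CCOC(=O)[C:7]#[CH:9]`

Note to self: start with what hangs on the reacting carbons. In the first molecule C1 and C6 are neighbours in a five-membered carbon ring, and each carries an exocyclic methylene: C4 on C1, C5 on C6. In the second molecule the alkyne carbon C7 carries the ethyl ester group, and the alkyne carbon C9 carries only a hydrogen. The step as drawn: `C1C[C:6](=[CH2:5])[C:1](=[CH2:4])C1.CCOC(=O)[C:7]#[CH:9]>>CCOC(=O)[C:7]1=[CH:9][CH2:5][C:6]2=[C:1](CCC2)[CH2:4]1`. Reading the two sides against each other, C5-C9 and C4-C7 are the two bonds that form, and a new six-membered ring closes through C4, C1, C6, C5, C9 and C7. C6-C1 rises to a double bond. C5-C6 and C1-C4 each drop to a single bond. C9-C7 ends as a ring double bond, with the ester group on C7.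

As drawn, from left to right, this step is a Diels-Alder reaction with an alkyne as the dienophile. Turning an acyl group about its bond to the alkyne carbon can give more than one saddle point, and only one of them is given here, so its barrier is not shown to be the lowest; in a check of twelve reactions of ester and ketone alkynes (b3lyp-d3bj with def2-svp, three starts each, one group turned) two or three were found, the next about as high as the lowest on ten.

Now what one would expect from the structures alone. The forecaster reasoned that the ring locks the two methylenes in the s-cis arrangement, with no conformational penalty to pay. It expected the ester group to lower the alkyne's empty orbitals and polarise the triple bond. The forecaster judged an alkyne a poorer dienophile than the matching alkene, with its stiffer triple bond expected to raise the barrier. For the overall energy, the forecaster reasoned that the step trades two pi bonds for two new single bonds. It expected the loss of the weak alkyne pi bond to release energy. It thought the tetrasubstituted ring alkene would add stability.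

How high is the saddle point, then? The setting, unless another is named: electronic energy, ωB97M-V/def2-TZVP//B3LYP-D3(BJ)/def2-SVP, the gas phase, with a barrier measured from the separated molecules. The calculation puts the saddle point at a barrier of 14.9 kcal/mol at ωB97M-V/def2-TZVP//B3LYP-D3(BJ)/def2-SVP in the gas phase, in electronic energy, above the separated molecules. The blind forecast of 18.0 kcal/mol for the barrier in electronic energy above the separated molecules at ωB97M-V/def2-TZVP//B3LYP-D3(BJ)/def2-SVP in the gas phase came out 3.1 kcal/mol too high.

Now the kinds of energy, starting from that bare electronic figure. Next along the list comes a barrier of 16.0 kcal/mol at ωB97M-V/def2-TZVP//B3LYP-D3(BJ)/def2-SVP in the gas phase, in electronic energy with zero-point energy, above the separated molecules. Enthalpy brings a barrier of 15.6 kcal/mol at ωB97M-V/def2-TZVP//B3LYP-D3(BJ)/def2-SVP in the gas phase, in enthalpy, above the separated molecules. The free energy stands at a barrier of 28.6 kcal/mol at ωB97M-V/def2-TZVP//B3LYP-D3(BJ)/def2-SVP in the gas phase, in free energy (harmonic, 1 atm), above the separated molecules. The treatment of the low modes gives a barrier of 29.5 kcal/mol at ωB97M-V/def2-TZVP//B3LYP-D3(BJ)/def2-SVP in the gas phase, in free energy (low modes after Grimme, 1 atm), above the separated molecules.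

One more choice remains for the free energies. The standard state is the agreed reference concentration at which the free energy of each dissolved species is quoted. The molar standard state gives a barrier of 26.7 kcal/mol at ωB97M-V/def2-TZVP//B3LYP-D3(BJ)/def2-SVP in the gas phase, in free energy (harmonic, 1 M), above the separated molecules. Combined with the low-mode treatment, it gives a barrier of 27.6 kcal/mol at ωB97M-V/def2-TZVP//B3LYP-D3(BJ)/def2-SVP in the gas phase, in free energy (low modes after Grimme, 1 M), above the separated molecules.

Where does the count start? Up to here every count started at the separated molecules. The other possible zero is the complex that the two molecules form. From there the calculation has a barrier of 19.9 kcal/mol at ωB97M-V/def2-TZVP//B3LYP-D3(BJ)/def2-SVP in the gas phase, in electronic energy, above the complex of the two partners. The free-energy counterpart from that zero is a barrier of 21.7 kcal/mol at ωB97M-V/def2-TZVP//B3LYP-D3(BJ)/def2-SVP in the gas phase, in free energy (low modes after Grimme, 1 M), above the complex of the two partners.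

Last question: where does the step lead? The step has a reaction energy of -69.3 kcal/mol at ωB97M-V/def2-TZVP//B3LYP-D3(BJ)/def2-SVP in the gas phase, in electronic energy, between the minima at the two ends of the path. The two sides show a reaction energy of -74.2 kcal/mol at ωB97M-V/def2-TZVP//B3LYP-D3(BJ)/def2-SVP in the gas phase, in electronic energy, between the separate, relaxed molecules of the two sides. The blind forecast of -45.0 kcal/mol for the reaction energy in electronic energy between the separate, relaxed molecules of the two sides at ωB97M-V/def2-TZVP//B3LYP-D3(BJ)/def2-SVP in the gas phase came out 29.2 kcal/mol too high.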